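How high is the barrier to carrying the dichlorophenyl ring of this substituted purine through the plane of the ring that bears it? The drawing answers part of that question: `Clc1cc[c:4](cc1)-[n:6]1c2ncnc(c2[n:9][c:7]1-[c:5]1[cH:1]cc(Cl)c[c:2]1[Cl:3])NN1CCCCC1`. The purine carries a chlorophenyl ring on N6, a piperidine ring attached through an amino nitrogen on its far ring, and a dichlorophenyl ring at C7. The moving part is C7-C5, which joins the outer ring of the purine to the dichlorophenyl ring. The motion is a biaryl-type turn through the plane. Of the four atoms beside the axis, C2 bears a chlorine, C1 bears a hydrogen, N6 bears an aryl ring and N9 is bare. A neural network potential named OrbMol v2 provided energies and structures. Going through the plane brings N6 past C1 and N9 past C2. A second flat form, N6 beside C2, was left out.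

The forecaster read the bond as joining an electron-poor ring to the dichlorophenyl ring, with conjugation favouring flatness and both edges crowded. It judged the contact of bare N9 with Cl3 moderately repulsive, through bulk and through lone-pair electrostatics, though eased by the wide exterior angles of the outer ring. On the other edge it pictured H1 pressing into C4 and the pi face of a chlorophenyl ring standing almost upright to the purine, a cost far milder than chlorine in that place, which made this passage the easier of the pair. At the start it took the dichlorophenyl ring to be clearly turned, pushed past a simple biaryl by its chlorine and the neighbouring aryl group, and held short of a right angle by conjugation. Its barrier came from adding the strains of both edges and subtracting the regained conjugation, with some relief from ring splaying, and the sum was a modest figure.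

Numbers mean gas-phase electronic energy, measured from the starting minimum, save where noted. The calculation places a saddle point 7.4 kcal/mol above the start in electronic energy. The path began from a single starting conformer. On the barrier in electronic energy the forecaster offered 5.5 kcal/mol, which is 1.9 kcal/mol too low. The vibrational treatment gives 8.3 kcal/mol as the free energy of activation at 298 K (Grimme's treatment of low modes). The potential was built to copy ωB97M-V in def2-TZVPD. End minus start is 0.0 kcal/mol in electronic energy, too little to call one the lower. The free energy of the step at 298 K comes to 0.1 kcal/mol.

The geometry of the path comes next. The twist about C7-C5 reads 0° at the saddle point, against about 65° in the form it leaves and about 65° in the form it reaches. The guess of 55° for the twist at the start was about 10° too narrow. The dihedral angle N6-C7-C5-C2 is 180° in the transition structure. On the edge where N6 faces C1, the closest contact at the transition state is C4···H1 at 2.23 Å. On the edge where N9 faces C2, the closest contact at the saddle point is N9···Cl3 at 2.87 Å. The group joined through C4-N6 turns as well. In the form it leaves the angle C7-C5-C1 is 120°, at the transition state 121°, in the form it reaches 120°. C7-C5 keeps the value 1.48 Å from start to end.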